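A: The problem: `CC(O)[C:1]1(N)[O:7][C:3]1(C)[CH2:8][CH3:5]>>C[C:3]([CH3:5])=[CH2:8].CC(O)[C:1](N)=[O:7]`. How high is the barrier above the reactant, and what are the four distances C5-C3, C5-C8, C1-C3 and O7-C3 at the transition state? The convention comes next.

The saddle point and the energies are the RGD1 data set's: electronic energies at B3LYP-D3/TZVP in the gas phase, each side as the set optimised it, each molecule on its own. The set assigned the saddle point to this reaction with a trained classifier and reports no path followed from it at a DFT level. Bond orders (Wiberg, IAO basis) and IAO charges are ours, at B3LYP-D3(BJ)/def2-SVP on the set's geometries.

B: Read the structures for me.

A: The reactant holds a three-membered ring of C1, O7 and C3. C3 carries a methyl group and an ethyl group, C8 bonded to C5. C1 carries the amino group and the hydroxyethyl group. The products are an alkene and an amide.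

B: Which bonds change, then?

A: C1-C3 breaks and O7-C3 breaks, which takes the ring apart. C1-O7 rises to a double bond. The methyl carbon C5 changes partner: C5-C8 breaks, C5-C3 forms, and C3-C8 rises to a double bond.

B: Where does the shifting methyl sit between its two carbons at the saddle point?

A: In the optimised structure, C5-C3 at the transition state, 1.70 Å, is shorter than C5-C8, 2.03 Å. On their shares of change, at the transition state, C5-C3 and C5-C8 are about equally far along.

B: And the two ring bonds, how far has each come?

A: The saddle point has an O7-C3 distance of 2.35 Å at the transition state and a C1-C3 distance of 1.65 Å. In bond orders, the bond order of C1-C3 at the transition state, 0.78, is larger than that of O7-C3, 0.10. As shares, O7-C3 stands at 89% of its change in bond order at the transition state, while C1-C3 stands at 18% of its change in bond order.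

B: What kind of transition state is that overall?

A: By the computed bond orders, the four forming and breaking bonds have made 58% of their change in bond order on average, and this is a central transition state.

B: How high is it?

A: The calculation gives a barrier above the reactant that comes to 66.9 kcal/mol.

B: And the balance between the two sides?

A: The products give a reaction energy that comes to -19.4 kcal/mol. The way back has a reverse barrier above the separate products that comes to 86.4 kcal/mol.

In short: a barrier of 66.9 kcal/mol above the reactant at B3LYP-D3/TZVP; C5-C3 at 1.70 Å and C5-C8 at 2.03 Å and C1-C3 at 1.65 Å and O7-C3 at 2.35 Å at the transition state.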